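Start with what hangs on the reacting atoms. In `CC(C)=[C:5]=[O:3]` the central carbon C5 carries the oxygen O3 on one side and, on the other, a carbon with two methyl groups. In `CO[C:2](C)=[C:9]=O` the central carbon C9 carries its own oxygen, and its neighbour C2 bears a methoxy group and a methyl group. No hydrogen sits on any of these carbons. The step as drawn is `CC(C)=[C:5]=[O:3].CO[C:2](C)=[C:9]=O>>CO[C@:2]1(C)[C:5](=C(C)C)[O:3][C:9]1=O`. As drawn, from left to right, this step is a [2+2] cycloaddition of two ketenes to a 4-alkylidene beta-lactone (the diketene type).

Two bonds form, C2-C5 and C9-O3. C2-C9 drops to a single bond, and C5-O3 drops to a single bond as well. In the drawn product C2 bears four groups: the methoxy group, the methyl group, C5 and C9. O3 sits between C5 and C9, and C9 keeps its own oxygen as a carbonyl group. C5 keeps a double bond to the carbon with the two methyl groups. The drawn product holds a four-membered ring with one oxygen in it.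

What should happen when these two molecules meet? From the structures the forecaster mistakenly expected the methoxy group to push electron density onto C2; its π donation in fact goes to the far carbon, C9, and it is the ketene's own oxygen that makes C2 nucleophilic. On that mistaken premise the push should leave C9 electron-poor and carbonyl-like, a character that C9 really owes to its own oxygen. The forecaster reasoned that C5 would offer itself as the electrophilic site, with the negative charge sliding onto O3. On this reasoning, C2 should attack C5 first. The forecaster pictured an enolate-like O3 and, mistakenly, a C9 stabilized by the methoxy oxygen at that stage (once C2 is saturated, C9 gets π donation only from its own oxygen). Only then would O3 swing round and close onto C9. The forecaster concluded that C2-C5 would lead clearly, and that C9-O3 would still be long at the transition state. The forecaster reasoned that this would make a path in two stages under one barrier. The forecaster judged the transition state to be early, because the ring closure would come past the saddle point. The forecaster thought that the new quaternary centre at C2 would add to the cost. The forecaster reasoned that the pairing of the two ketenes would lower the cost again, and that the methoxy group would help. The forecaster inferred a figure for the barrier from these two effects.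

Now to the calculation. Barriers are counted from the complex of the two partners; unless something else is named they are given in electronic energy, in the gas phase, at B3LYP-D3(BJ)/def2-SVP. Charges are IAO charges and bond orders are Wiberg bond orders in the IAO basis. Places along the path are given as shares of the stretch in which the bonds change. The things to watch are the energy and the two new contacts, C2-C5 and C9-O3, with their bond orders. 24% into the stretch of the path in which the bonds change, the electronic energy at B3LYP-D3(BJ)/def2-SVP in the gas phase stands at 18.0 kcal/mol above the complex of the two partners; C2-C5 is 2.18 Å long (bond order 0.25), C9-O3 is 2.30 Å long (0.12).

How high is the top of the path? The calculation gives a barrier in electronic energy above the complex of the two partners at B3LYP-D3(BJ)/def2-SVP in the gas phase that comes to 18.4 kcal/mol. Beside it stands a barrier in electronic energy above the complex of the two partners at ωB97M-V/def2-TZVP//B3LYP-D3(BJ)/def2-SVP in the gas phase that comes to 19.9 kcal/mol. For the height, the blind forecast of 26.0 kcal/mol for the barrier in electronic energy above the complex of the two partners at B3LYP-D3(BJ)/def2-SVP in the gas phase was 7.6 kcal/mol too high.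

Where along the stretch does this top lie? The transition state comes at 29% of the stretch of the path in which the bonds change. The blind forecast that the transition state would be early holds: judged by how far the bond changes have come, the transition state is early.

And which of the two new bonds has moved on by then? C2-C5 is further along than C9-O3 at the transition state. Each bond also has a midpoint of its own change. C2-C5 reaches half of its change at 40% of the stretch of the path in which the bonds change, and C9-O3 reaches half of its change at 57% of that stretch. On the sequence, the blind forecast that C2-C5 would change before C9-O3 along the path holds: along the path C2-C5 changes before C9-O3.

That leaves the shape of the path. The forecast that the path would run in two stages does not hold: the path has a single stage.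

Now turn to the other end of the stretch, and to the same two bonds with their bond orders. 99% into the stretch of the path in which the bonds change, the electronic energy at B3LYP-D3(BJ)/def2-SVP in the gas phase stands at 26.0 kcal/mol below the complex of the two partners; C2-C5 is 1.55 Å long (bond order 0.91), C9-O3 is 1.41 Å long (0.94). At 99% of that stretch the path is not yet at its end: the energy there lies 12.2 kcal/mol above the minimum at the product end of the path. The whole step comes with a -38.2 kcal/mol reaction energy in electronic energy between the minima at the two ends of the path at B3LYP-D3(BJ)/def2-SVP in the gas phase.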